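Look first at what sits around the reacting atoms in `Cl[C:1]1=[CH:4]C[CH:2]=[CH:3]1.C/[N:7]=[CH:8]/C1CC1>>C[N:7]1[C@@H:4]2C[C@@H:2]([CH:3]=[C:1]2Cl)[C@@H:8]1C1CC1`. On the left you have a five-membered ring with a chlorine on C1, and C1 stands between C3 and C4. The two outer diene carbons, C2 and C4, are joined through the ring's methylene carbon. On the right you have an imine whose C8 carries a cyclopropyl group and whose N7 carries a methyl group.

What has to happen? Two bonds form, C2-C8 and C4-N7. C8-N7 drops to a single bond, as do C1-C4 and C2-C3, and C3-C1 rises to a double bond. At the transition state the reacting atoms form a ring of six atoms, and the arrangement is exo.

The step drawn here, read from left to right, is a hetero-Diels-Alder reaction of a diene with a heterodienophile.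

How high should the barrier be? The forecaster reasoned that the ring locks the diene in shape with its two ends close. It expected the cost of reaching the transition state to be small for that reason. The forecaster argued that the imine is unactivated, since neither its methyl group nor its cyclopropyl group lowers the pi-star orbital. It expected the carbon-nitrogen double bond to be reluctant, and the barrier should then lie higher than for a typical diene of this ring. The forecaster reasoned that two pi bonds become two sigma bonds, so the step should be clearly downhill, yet less so than an all-carbon case should be.

Now you need a common ground for the numbers. The setting, unless another is named: electronic energy, ωB97M-V/def2-TZVP//B3LYP-D3(BJ)/def2-SVP, the gas phase, with a barrier measured from the separated molecules.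

The calculation gives a 25.2 kcal/mol barrier above the separated molecules, in electronic energy at ωB97M-V/def2-TZVP//B3LYP-D3(BJ)/def2-SVP in the gas phase. The blind forecast of 24.0 kcal/mol for the barrier in electronic energy above the separated molecules at ωB97M-V/def2-TZVP//B3LYP-D3(BJ)/def2-SVP in the gas phase came out 1.2 kcal/mol too low, which counts as a hit.

But which barrier do you mean when you say "the barrier"? Start climbing the ladder of energies. With zero-point energy you reach a 27.3 kcal/mol barrier above the separated molecules, in electronic energy with zero-point energy at ωB97M-V/def2-TZVP//B3LYP-D3(BJ)/def2-SVP in the gas phase.

The enthalpy of activation is the enthalpy difference between the saddle point and the starting molecules: electronic energy plus zero-point and thermal energy, before any entropy term comes in. The next rung is a 26.4 kcal/mol barrier above the separated molecules, in enthalpy at ωB97M-V/def2-TZVP//B3LYP-D3(BJ)/def2-SVP in the gas phase.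

The free energy brings a 41.0 kcal/mol barrier above the separated molecules, in free energy (harmonic, 1 atm) at ωB97M-V/def2-TZVP//B3LYP-D3(BJ)/def2-SVP in the gas phase. With the low modes after Grimme you read a 41.4 kcal/mol barrier above the separated molecules, in free energy (low modes after Grimme, 1 atm) at ωB97M-V/def2-TZVP//B3LYP-D3(BJ)/def2-SVP in the gas phase. What about the standard state? Here you find a 39.1 kcal/mol barrier above the separated molecules, in free energy (harmonic, 1 M) at ωB97M-V/def2-TZVP//B3LYP-D3(BJ)/def2-SVP in the gas phase. The last rung is a 39.5 kcal/mol barrier above the separated molecules, in free energy (low modes after Grimme, 1 M) at ωB97M-V/def2-TZVP//B3LYP-D3(BJ)/def2-SVP in the gas phase.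

From where do you count? The two partners also form a complex, and that gives you a second zero. From there the calculation finds a 30.2 kcal/mol barrier above the complex of the two partners, in electronic energy at ωB97M-V/def2-TZVP//B3LYP-D3(BJ)/def2-SVP in the gas phase. The free-energy counterpart is a 36.0 kcal/mol barrier above the complex of the two partners, in free energy (harmonic, 1 M) at ωB97M-V/def2-TZVP//B3LYP-D3(BJ)/def2-SVP in the gas phase. Counted from the complex of the two partners the barrier in electronic energy at B3LYP-D3(BJ)/def2-SVP in the gas phase is 6.9 kcal/mol higher than counted from the separated molecules. The depth of the complex is no sharp number here: in a double-zeta basis close partners borrow each other's basis functions, and that lowers both the complex and the transition state by a few kcal/mol against the separated molecules.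

Where does the step lead? The two sides differ by a reaction energy of -18.0 kcal/mol between the separate, relaxed molecules of the two sides, in electronic energy at ωB97M-V/def2-TZVP//B3LYP-D3(BJ)/def2-SVP in the gas phase. The blind forecast of -22.0 kcal/mol for the reaction energy in electronic energy between the separate, relaxed molecules of the two sides at ωB97M-V/def2-TZVP//B3LYP-D3(BJ)/def2-SVP in the gas phase came out 4.0 kcal/mol too low. The path has a reaction energy of -12.9 kcal/mol between the minima at the two ends of the path, in electronic energy at ωB97M-V/def2-TZVP//B3LYP-D3(BJ)/def2-SVP in the gas phase. It also has a reaction energy of -10.1 kcal/mol between the minima at the two ends of the path, in electronic energy at B3LYP-D3(BJ)/def2-SVP in the gas phase.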